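`N#Cc1ccc([N:1]=[N+:2]=[N-:7])cc1.C[C:8]#[C:9]C(F)F`

Two bonds have to be made, N1-C8 and N7-C9, and we put the step on the board as `N#Cc1ccc([N:1]=[N+:2]=[N-:7])cc1.C[C:8]#[C:9]C(F)F>>C[c:8]1[n:1](-c2ccc(C#N)cc2)[n:2][n:7][c:9]1C(F)F`. The step drawn here, read from left to right, is a 1,3-dipolar cycloaddition of an azide to an alkyne.

Let us walk round the drawing atom by atom. On the left stands the azide: N1 carries the para-cyanophenyl ring, N2 is the middle atom of the chain with its formal positive charge, and N7 is the terminal nitrogen with its formal negative charge. Beside it stands the alkyne: C8 carries the methyl group, C9 carries the difluoromethyl group, and C8-C9 is drawn as a triple bond. On the right of the arrow we have a ring of five atoms, running C8, N1, N2, N7, C9, with the cyanophenyl ring on N1. Reading the drawing, N1-N2, N2-N7 and C8-C9 are links of that ring, so we break none of them outright: each stays on the board as a bond between the same atoms. The new ring has the methyl-bearing carbon C8 bound to the aryl nitrogen N1, and C9 bound to N7.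

What we want now is the path from the left side of the arrow to the right side. Two conventions go up in the corner of the board. For the energies, unless the sentence names something else, read every energy as electronic energy at B3LYP-D3(BJ)/def2-SVP in the gas phase and every barrier as measured from the complex of the two partners. For the bonds, by bond order is meant the Wiberg bond order in the IAO basis, by charge the IAO charge.

We start at the reactant end and keep our eyes on the forming bonds, N1-C8 and N7-C9. Where does the transition state lie? 28% of the stretch of the path in which the bonds change lies before the transition state. The atoms to watch are N1 with C8 and N7 with C9, and the point at 28% of the stretch of the path in which the bonds change has an electronic energy at B3LYP-D3(BJ)/def2-SVP in the gas phase of 22.2 kcal/mol above the complex of the two partners, with 2.30 Å for N1-C8 (bond order 0.23), 2.09 Å for N7-C9 (0.32).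

How high is the barrier? The calculation has a barrier of 22.2 kcal/mol at B3LYP-D3(BJ)/def2-SVP in the gas phase, in electronic energy, above the complex of the two partners. Beside it we write a barrier of 25.3 kcal/mol at ωB97M-V/def2-TZVP//B3LYP-D3(BJ)/def2-SVP in the gas phase, in electronic energy, above the complex of the two partners.

Is this transition state early or late? Early or late is judged here by the bond orders: on average the two forming bonds have come 21% of their way at the transition state (early under 40%, late over 60%), which makes it early; the place on the way, in per cent of the stretch, is a second measure. Along the path the bonds change in one stage.

Then we take up N1-C8 and N7-C9 again, and the point at 98% of the stretch of the path in which the bonds change has an electronic energy at B3LYP-D3(BJ)/def2-SVP in the gas phase of 39.6 kcal/mol below the complex of the two partners, with 1.46 Å for N1-C8 (bond order 1.16), 1.38 Å for N7-C9 (1.26). From the point at 98% of that stretch the energy has 23.4 kcal/mol yet to fall to the minimum at the product end of the path. The calculation gives a reaction energy of -63.0 kcal/mol at B3LYP-D3(BJ)/def2-SVP in the gas phase, in electronic energy, between the minima at the two ends of the path.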